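`c1coc([C:6](/[CH:9]=[CH:8]\[CH:1]=[CH2:2])=[CH2:3])c1`

Which bonds change in this step, and how far does its barrier depend on the kind of calculation? A furan ring sits on C6, joined through the ring carbon next to its oxygen, and every other carbon of the reacting chain carries hydrogen alone: `c1coc([C:6](/[CH:9]=[CH:8]\[CH:1]=[CH2:2])=[CH2:3])c1>>c1coc([C:6]2=[CH:9][CH:8]=[CH:1][CH2:2][CH2:3]2)c1`.

As drawn, from left to right, this step is a 6 pi electrocyclic ring closure.

The reactant holds an open chain of six carbons, running C3, C6, C9, C8, C1, C2, with three conjugated double bonds: C3-C6, C9-C8 and C1-C2. Both ends of the chain, C3 and C2, are methylene groups, each with two hydrogens. C6 is the one branched carbon of the chain and bears no hydrogen: its three partners are the furan ring, C3 and C9. C9, C8 and C1 bear one hydrogen each. The central double bond C8-C9 is drawn with C6 and C1 on the same side. The furan ring carries no label, and its bonds stand unchanged between the two structures.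

The two chain ends join: C2-C3 forms, the one new bond of the step, and no bond breaks. C6-C3 drops to a single bond, and so do C8-C9 and C1-C2. C1-C8 rises to a double bond, and C6-C9 rises to a double bond. The product is a cyclohexadiene: its new six-membered ring is built from all six chain carbons, holds C2 and C3 as adjacent methylene groups, and bears the furyl group on C6.

Geometries from B3LYP-D3(BJ)/def2-SVP; on them electronic energies in the gas phase, barriers from the reactant at its lowest located minimum.

+0.9 kcal/mol: by so much this step's barrier moves from B3LYP-D3(BJ)/def2-SVP, 23.8 kcal/mol, to B3LYP-D3(BJ)/def2-TZVP, 24.7 kcal/mol.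

Over 171 steps of the class, computed alike, that change has a median of +0.6 kcal/mol; its middle eight tenths run from +0.1 kcal/mol to +1.0 kcal/mol: this step lies inside that span.

Add the class's median to a barrier at B3LYP-D3(BJ)/def2-SVP: in eight of ten or more of these steps the sum lay within 0.5 kcal/mol of the barrier at B3LYP-D3(BJ)/def2-TZVP; on a next step of the class allow for as much.

This step's own sum, 24.4 kcal/mol, misses its barrier at B3LYP-D3(BJ)/def2-TZVP by 0.3 kcal/mol: within the allowance.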